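The question is how high the barrier of the step `Clc1ccc(/[CH:1]=[S+:3]/[O-:2])cc1.C[C:8]#[CH:7]>>C[C:8]1=[CH:7][C@H:1](c2ccc(Cl)cc2)[S:3][O:2]1` stands, how long the forming bonds are at the transition state and where on the path that transition state lies. The forecaster could see the structures and the bonds that change, along with the level and the medium; it could see no number of the calculation, neither an energy nor a length nor a charge. As drawn, from left to right, this step is a 1,3-dipolar cycloaddition of a sulfine (a thiocarbonyl oxide) to an alkyne. Partner A is `[O-:2]/[S+:3]=[CH:1]/c1ccc(Cl)cc1`, which bears C1, O2 and S3, and partner B is `[CH:7]#[C:8]C`, which bears C7 and C8. C1 carries a hydrogen and the chlorophenyl group and is double-bonded to S3, and S3 carries O2. C7 is the terminal alkyne carbon with its hydrogen, and C8 is the inner one with the methyl group. Two bonds form, C1-C7 and O2-C8, so the drawn product is a ring of five atoms: C1, S3, O2, C8 and C7. In that product C1-S3 drops to a single bond and C7-C8 has become a double bond.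

The forecaster reasoned that the chlorophenyl group made C1 the electrophilic end of the dipole. It reasoned that the methyl group pushed electron density toward C7, which would pair C7 with C1 and leave C8 to O2. That matching should put the C1-C7 bond ahead at the transition state, with O2-C8 trailing. The forecaster thought oxygen a poor partner for an internal carbon, and it expected the sulfur-oxygen bond to resist polarization until late. It expected long forming bonds at the transition state, and it expected O2-C8 to be the longer of the two. The forecaster judged the alkyne unactivated and the sulfine only modestly reactive. It expected a cost from bending the triple bond and from giving up part of the aryl conjugation. The forecaster concluded that one bond advanced and one just beginning would make the transition state central.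

Now the calculation. What follows is electronic energy at ωB97M-V/def2-TZVP on geometries from B3LYP-D3(BJ)/def2-SVP in the gas phase wherever nothing else is named, with each barrier counted from the separated molecules. The path has a single stage, and the saddle point on it has a single imaginary frequency of 441i cm-1. Of the two frontier pairs, the gap from the HOMO of partner A to the LUMO of partner B at B3LYP-D3(BJ)/def2-SVP, 7.6 eV, is larger than the gap from the HOMO of partner B to the LUMO of partner A at B3LYP-D3(BJ)/def2-SVP, 4.5 eV. The energy of the climb divides into distortion and interaction: the 11.2 kcal/mol of electronic energy to distort partner A, the 9.3 kcal/mol of electronic energy to distort partner B and the electronic interaction energy of -10.9 kcal/mol between them add up to the barrier of 9.6 kcal/mol in electronic energy above the separated molecules at B3LYP-D3(BJ)/def2-SVP in the gas phase. The barrier asked about is a barrier in electronic energy above the separated molecules at ωB97M-V/def2-TZVP//B3LYP-D3(BJ)/def2-SVP in the gas phase that comes to 18.3 kcal/mol. The blind forecast of 20.0 kcal/mol for the barrier in electronic energy above the separated molecules at ωB97M-V/def2-TZVP//B3LYP-D3(BJ)/def2-SVP in the gas phase was 1.7 kcal/mol too high, which counts as a hit.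

The next question is the geometry of the saddle point. For the carbon-carbon contact, the optimised structure has C1-C7 at 2.14 Å at the transition state. The forecast of 2.20 Å for C1-C7 was 0.06 Å too long, which counts as a hit. For the contact between oxygen and carbon, the same structure has O2-C8 at 2.24 Å. The forecast of 2.45 Å for O2-C8 was 0.21 Å too long. The product end of the path has C1-C7 at 1.51 Å at the product end of the path and O2-C8 at 1.36 Å.

That leaves the place of the saddle point on the path. Bond orders are Wiberg bond orders in the IAO basis and charges are IAO charges, at B3LYP-D3(BJ)/def2-SVP. The new bonds show a C1-C7 bond order of 0.37 at the transition state and an O2-C8 bond order of 0.26. The bonds of the old framework stand at a C1-S3 bond order of 1.26, a C7-C8 bond order of 2.47 and an O2-S3 bond order of 1.15. Charge has shifted between the partners: partner B has given up 0.08 e of charge at the transition state, and partner A has taken up 0.08 e of charge at the transition state. As for progress, C1-C7 has made 36% of its change in bond order at the transition state, while O2-C8 has made 24% of its change in bond order. On average the two forming bonds stand at 30% of their change in bond order. The blind forecast that the transition state would be central does not hold: this is an early transition state.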